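`C/[N+:8]([O-:3])=[CH:1]/c1ccccc1F.[CH:7]#[CH:6]>>C[N:8]1[O:3][CH:6]=[CH:7][C@@H:1]1c1ccccc1F`

`CC(=O)/[CH:1]=[N+:8](/C)[O-:3].[CH:7]#[CH:6]>>CC(=O)[C@@H:1]1[N:8](C)[O:3][CH:6]=[CH:7]1`

Each of the two reactions drawn here, read from left to right, is a 1,3-dipolar cycloaddition of a nitrone to an alkyne.

A single group separates the two structures: in the 2-fluorophenyl member, C1 carries a benzene ring with fluorine on the ring carbon next to the point of attachment, and in the acetyl member, C1 carries an acetyl group joined through its carbonyl carbon. The rest of each nitrone is identical. C1 has one hydrogen and a double bond to N8, N8 has a methyl group and a positive charge, and O3 sits on N8 with a negative charge. The partner in both reactions is acetylene, the bare two-carbon alkyne, with a triple bond between C6 and C7.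

Two bonds form in each reaction: C1-C7 and O3-C6. The C1-N8 bond drops to a single bond, and the C7-C6 bond drops to a double bond. No atom leaves: every atom of both partners ends up in the product. The varied group sits directly on C1, a reacting atom and one end of the new C1-C7 bond. Each product is a neutral five-membered ring running N8, O3, C6, C7, C1 and back to N8, with its one double bond between C6 and C7. The methyl group stays on N8, and C1 is now a stereocentre, drawn as one enantiomer.

The geometries come from B3LYP-D3(BJ)/def2-SVP for both levels; the zero of both barriers is the separated molecules; gaps of 1.0 kcal/mol or less are left uncalled; every barrier below is an electronic energy in the gas phase.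

At B3LYP-D3(BJ)/def2-SVP one finds a barrier of 11.5 kcal/mol for the 2-fluorophenyl member and of 8.6 kcal/mol for the acetyl member; the acetyl member's is the lower by 2.9 kcal/mol.

At B3LYP-D3(BJ)/def2-TZVP the calculation gives 15.9 kcal/mol for the 2-fluorophenyl member and 12.3 kcal/mol for the acetyl member; the acetyl member's is the lower by 3.6 kcal/mol.

From B3LYP-D3(BJ)/def2-SVP to B3LYP-D3(BJ)/def2-TZVP the 2-fluorophenyl member's barrier moves by +4.4 kcal/mol and the acetyl member's by +3.7 kcal/mol; with its sign, as the acetyl member's barrier less the 2-fluorophenyl member's, the gap reads -2.9 kcal/mol and then -3.6 kcal/mol: a move of 0.7 kcal/mol.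

Among 438 counted pairs that 420 reactions of the class form, barriers move by 4.9 kcal/mol in the median, gaps by 0.4 kcal/mol, each taken without its sign; in eight of ten pairs the gap moves by 0.8 kcal/mol at most; of the 285 pairs whose gap is called at B3LYP-D3(BJ)/def2-SVP, the order at B3LYP-D3(BJ)/def2-TZVP is the same in 253, the reverse in none and too close to call in 32; this pair is among those counted.

For a further pair of this class, the gap at B3LYP-D3(BJ)/def2-SVP stands for the gap at B3LYP-D3(BJ)/def2-TZVP, give or take 0.8 kcal/mol in eight cases of ten; a single barrier is another matter: its median move, 4.9 kcal/mol, is at least twice the gap's, 0.4 kcal/mol; how true either level is lies outside these numbers.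

This pair's own move of the gap, 0.7 kcal/mol, lies within the 0.8 kcal/mol that covers eight cases of ten; the acetyl member has the lower barrier at B3LYP-D3(BJ)/def2-SVP and at B3LYP-D3(BJ)/def2-TZVP alike: the order holds.

How often such an estimate holds was counted on some computed cases of the class; for further cases it may hold less often.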